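How high is the barrier when this alkyne meets this azide, and how long are the forming bonds at the saddle point?

Good question, and it is best taken from the drawing. Here is the reaction with its reacting atoms labelled: `c1c(c(ccc1)Cl)NC(Nc1snc(SC[C:9]#[CH:3])n1)=O.[N+:4](=[N:1]c1ccc(OC)cc1)=[N-:8]>>c1(NC(Nc2snc(SC[c:9]3[n:8][n:4][n:1]([cH:3]3)-c3ccc(OC)cc3)n2)=O)c(Cl)cccc1`. On the left, the substrate has a carbon-carbon triple bond between C3 and C9. C3 is the terminal carbon and bears a hydrogen. C9 carries a methylene group bound to sulfur. That sulfur sits on a five-membered ring of carbon, nitrogen and sulfur, and the ring carries a urea chain ending in a chlorophenyl ring. The anisyl azide has three nitrogens in a row: N1 on the aromatic ring, N4 in the middle and N8 at the end. A methoxy group stands para to the azide on that ring. On the right, C3 is bonded to N1 and C9 to N8. The new bonds are C3-N1 and C9-N8.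

This is a cycloaddition of an azide to a terminal alkyne that gives the 1,4-triazole.

Now take somebody who has only this much. The forecaster was shown the drawings, the bonds that change, the method and what was asked, and no number. The forecaster reasoned that the azide and the alkyne would both have to bend away from linear, and it expected that distortion to carry the cost. The forecaster judged the alkyne to be unactivated. It expected no significant lowering of the barrier from the methoxy group. The forecaster thought that stabilisation between the two partners would be partly lost at the compact transition state. The forecaster reasoned that the substituent on C9 would keep N8 farther off, and that N1 could come closer to the terminal carbon C3. It expected C3-N1 to be the shorter forming bond.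

Now to the calculation. Both geometries and energies are those of a neural network potential, OrbMol v2. The potential stands in for ωB97M-V with def2-TZVPD. Energies and geometries both include a correction from a small network taught on similar steps at the potential's target DFT level. Barriers are counted from the complex of the two partners, as gas-phase electronic energy.

The step has an activation barrier of 28.5 kcal/mol; the blind guess of 22.0 kcal/mol for the barrier came out 6.5 kcal/mol too low. For the full step, the calculation yields a -64.6 kcal/mol reaction energy, between the path's two minima. Just one starting arrangement and conformer of the partners was followed.

Next, look inside the saddle point. GFN2-xTB supplied charges and Wiberg bond orders. The forming bonds show a bond order of 0.25 for C3-N1 in the transition structure and a bond order of 0.28 for C9-N8. The bonds of the alkyne and the azide carry a bond order of 2.56 for C3-C9, a bond order of 1.42 for N1-N4 and a bond order of 2.10 for N4-N8.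

The finished triazole ring has C3-N1 at 1.35 Å in the path's last minimum and a C9-N8 distance of 1.36 Å at the product end.

That leaves the lengths of the forming bonds at the saddle point. C3-N1 in the transition state, 2.14 Å, and C9-N8, 2.12 Å, are about the same. Taking C3-N1, the blind forecast of 2.12 Å for C3-N1 in the transition structure proved 0.02 Å too short. The guess of 2.23 Å for C9-N8 ended up 0.11 Å too long.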